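`COC(=O)O[C@@H:5](C)[C:3](=O)[CH:4]=[N+:7]=[N-:1]`

Notes to self on the nitrogen-loss step of the diazo ketone. The bonds that change as drawn: C5-C4 forms, C5-C3 breaks, C4-N7 breaks. The full labelled reaction is `COC(=O)O[C@@H:5](C)[C:3](=O)[CH:4]=[N+:7]=[N-:1]>>COC(=O)O[C@@H:5](C)[CH:4]=[C:3]=O.[N:7]#[N:1]`.

Reading the reactant `COC(=O)O[C@@H:5](C)[C:3](=O)[CH:4]=[N+:7]=[N-:1]`: C5 is the stereocentre that carries a methyl group and the oxygen of the methyl carbonate group. C5 is bonded to the carbonyl carbon C3, C3 is bonded to C4, and C4 bears one hydrogen and the diazo unit through N7, with N1 at the end. In the product `COC(=O)O[C@@H:5](C)[CH:4]=[C:3]=O` the carbon C5 sits on C4, and C3 has become the middle carbon of a ketene unit, still bonded to its oxygen and to C4. The other product is `[N:7]#[N:1]`, made of N7 and N1. So C5 moves from one carbon to its neighbour while the diazo unit departs from that neighbour.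

Questions for the walk along the path. Does the nitrogen leave and the carbon migrate in one go, or is there a stop on the way? In which order do the bonds at C4 change? Where on the path is the top, and how high is it?

Conventions, so I do not mix things up when I come back to this: the bond orders are of Wiberg's kind, in the IAO basis and the charges are IAO charges. For the energies, what follows is electronic energy at B3LYP-D3(BJ)/def2-SVP in the gas phase wherever nothing else is named, with each barrier counted from the minimum at the reactant end of the path.

On the number of stops, the path has a single stage.

Now the walk from the reactant end. The thing to look at on the way up is the link from C4 to the diazo nitrogen, set against the two bonds of C5. The calculation finds that 24% into the stretch of the path in which the bonds change, the electronic energy at B3LYP-D3(BJ)/def2-SVP in the gas phase stands at 41.7 kcal/mol above the minimum at the reactant end of the path; C5-C4 is 2.33 Å long (bond order 0.09), C5-C3 is 1.60 Å long (0.81), C4-N7 is 1.89 Å long (0.49).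

Next is the location of the top: the transition state comes at 36% of the stretch of the path in which the bonds change. Its height is a 43.8 kcal/mol barrier in electronic energy above the minimum at the reactant end of the path at B3LYP-D3(BJ)/def2-SVP in the gas phase. A single point on the same geometries comes out as a 35.0 kcal/mol barrier in electronic energy above the minimum at the reactant end of the path at ωB97M-V/def2-TZVP//B3LYP-D3(BJ)/def2-SVP in the gas phase.

Past the top, the place to look is C5 itself, which sits between its old partner C3 and its new partner C4, and then the distance from C4 to the departing nitrogen. In the computed path, 76% into the stretch of the path in which the bonds change, the electronic energy at B3LYP-D3(BJ)/def2-SVP in the gas phase stands at 21.3 kcal/mol above the minimum at the reactant end of the path; C5-C4 is 1.85 Å long (bond order 0.66), C5-C3 is 2.00 Å long (0.22), C4-N7 is 2.67 Å long (0.01).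

That leaves the question of sequence at C4, nitrogen departure against arrival of the migrating carbon. Here along the path C4-N7 changes before C5-C4.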